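`N#CC[N:1]=[N+:3]=[N-:2].CS[C:5]#[C:9]C`

The two bonds to be made, N1-C5 and N2-C9, and the two bonds whose order changes, N3-N2 and C5-C9, can all be read from the reaction as drawn: `N#CC[N:1]=[N+:3]=[N-:2].CS[C:5]#[C:9]C>>CS[c:5]1[n:1](CC#N)[n:3][n:2][c:9]1C`. No bond breaks outright: the azide `N#CC[N:1]=[N+:3]=[N-:2]` and the alkyne `C[C:9]#[C:5]SC` join end to end, and every atom they bring stays in the product `CS[c:5]1[c:9](C)[n:2][n:3][n:1]1CC#N`. The azide is a chain of three nitrogens. N1 carries the cyanomethyl group, N3 stands in the middle with a formal positive charge, and N2 is the terminal nitrogen with a formal negative charge. The alkyne has two carbons joined by a triple bond, C5 bearing the methylthio group and C9 the methyl group. The two ends of the alkyne differ, so two regioisomers can be drawn. The reaction as given leads to the one with N1 on C5 and N2 on C9. C5 is bonded to sulfur and C9, and N1 becomes its third neighbour; C9 is bonded to C5 and the methyl carbon, and N2 becomes its third neighbour. N3 takes on no new partner and stays between N1 and N2. In the product the three nitrogens and the two carbons make up a five-membered ring, a triazole, with N1 as its one substituted nitrogen. The cyano group, the methylene carbon and the sulfur keep all their bonds as drawn. The formal charges of the azide are gone, and the product is drawn with no charged atom. How high is the barrier to this ring closure? Each number in a solvent rests on single points at the gas-phase geometries, in electronic energy at B3LYP-D3(BJ)/def2-SVP, and is set against the gas phase; the barrier is counted from the complex of the two partners; up to 0.5 kcal/mol counts as about the same. For this cycloaddition the calculation gives a barrier of 21.6 kcal/mol in the gas phase. The step in question joins N1 to C5 and N2 to C9 in the same step. For acetonitrile, the conductor-like model lowers the barrier by 0.1 kcal/mol; SMD lowers it by 0.5 kcal/mol: both count as about the same as in the gas phase. For toluene, the conductor-like model lowers the barrier by 0.1 kcal/mol; SMD lowers it by 0.8 kcal/mol: the first counts as about the same as in the gas phase. Between the two solvents in the conductor-like model the barrier differs by 0.0 kcal/mol, which counts as about the same. By charge is meant the IAO charge. The labelled atoms are N1, N3 and N2 of the azide chain and C5 and C9 of the alkyne; at them N1-C5 and N2-C9 form, while N3-N2 and C5-C9 change in bond order. Signs aside, the labelled atoms bear 0.28 e less charge at the transition state than at the reactant end of the path. Take 100 steps computed alike whose labelled atoms bear over 0.10 e less charge, signs aside, at the transition state: acetonitrile in the conductor-like model lowers the barrier in 31 of them, leaves it about the same in 36 and raises it in 33; this step is among the 36 with about the same barrier; in SMD acetonitrile leaves this step's barrier about the same.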